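Begin with what the forecaster could see, and what it could not. It had the two structures, the bonds that change, the level, the medium and the question, and it had no number of the calculation. You start from the same place, so look at the reaction as drawn: `COC(=O)[CH:2]=[N+:4]=[N-:9].CCOC(=O)[C:3]#[CH:6]>>CCOC(=O)[C:3]1=[CH:6][N:9]=[N:4][C@@H:2]1C(=O)OC`.

As drawn, from left to right, this step is a 1,3-dipolar cycloaddition of a diazo compound to an alkyne.

Partner A is `COC(=O)[CH:2]=[N+:4]=[N-:9]`, which bears C2, N4 and N9, and partner B is `[CH:6]#[C:3]C(=O)OCC`, which bears C3 and C6. Now read the labels. C2 bears a hydrogen and the methyl ester group, and it is bonded to N4, which is bonded to the end nitrogen N9. C3 bears the ethyl ester group, and C6 is the alkyne carbon with the hydrogen. What has to happen? Two bonds form, C2-C3 and N9-C6, and they close a ring of five atoms: C2, C3, C6, N9 and N4. In the product C2-N4 drops to a single bond, and C3-C6, drawn triple on the left, is drawn double on the right.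

What did the forecaster make of this? The forecaster reasoned that both ester groups would withdraw electrons and that the frontier-orbital match would be mediocre. It expected a barrier higher than that of a well-matched pair. To the forecaster the diazo carbon C2 was the softer and more nucleophilic end of the dipole. It reasoned that C2-C3 would be the more advanced of the two new bonds, and it expected N9-C6 to be noticeably longer at the transition state. The forecaster pictured both bonds still long and the alkyne only slightly bent at the saddle point, and it concluded that the transition state would lie early.

Now turn to the calculation, and take the geometry before any energy. How far apart are the reacting atoms at the saddle point? The optimised structure has C2-C3 at 2.27 Å at the transition state. The forecast of 2.20 Å for C2-C3 was 0.07 Å too short, which counts as a hit. Now look across the ring to the other new bond, where the same structure has N9-C6 at 2.13 Å. The forecast of 2.60 Å for N9-C6 was 0.47 Å too long. For comparison, the finished ring has C2-C3 at 1.49 Å at the product end of the path and N9-C6 at 1.42 Å.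

Distances alone leave you short of a measure of progress, so you need bond orders. The bond orders are of Wiberg's kind, in the IAO basis and the charges are IAO charges, at B3LYP-D3(BJ)/def2-SVP. The new bonds stand at a bond order of 0.28 for C2-C3 at the transition state and a bond order of 0.35 for N9-C6. The old bonds of the two partners stand at a bond order of 1.28 for C2-N4, a bond order of 2.47 for C3-C6 and a bond order of 2.28 for N4-N9. How far has each new bond come? C2-C3 has made 28% of its change in bond order, and N9-C6 has made 30% of its change in bond order. The two forming bonds have made 29% of their change in bond order on average. The step runs with a synchronicity of 0.96 at the transition state. N9-C6 and C2-C3 are about equally far along at the transition state. The blind forecast that C2-C3 would be the more advanced of the two does not hold. Along the path the bonds change in one stage. On the place of the saddle point along the path, the blind forecast that the transition state would be early holds: the saddle point is early.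

Next, the orbitals and the charge. Partner A has the HOMO of partner A at -6.8 eV at B3LYP-D3(BJ)/def2-SVP and the LUMO of partner A at -2.0 eV at B3LYP-D3(BJ)/def2-SVP. Partner B has the HOMO of partner B at -7.8 eV at B3LYP-D3(BJ)/def2-SVP and the LUMO of partner B at -1.4 eV at B3LYP-D3(BJ)/def2-SVP. Which pairing of orbitals has the narrower gap? The gap from the HOMO of partner B to the LUMO of partner A at B3LYP-D3(BJ)/def2-SVP, 5.8 eV, is larger than the gap from the HOMO of partner A to the LUMO of partner B at B3LYP-D3(BJ)/def2-SVP, 5.5 eV. And how much charge has moved by the saddle point? Partner A has given up 0.11 e of charge at the transition state, and partner B has taken up 0.11 e of charge at the transition state.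

That leaves the energies, and you need their convention before you read any of them: unless the sentence names something else, read every energy as electronic energy with zero-point energy at ωB97M-V/def2-TZVP on geometries from B3LYP-D3(BJ)/def2-SVP in the gas phase and every barrier as measured from the complex of the two partners. What does it cost to bend the two partners into shape? The electronic distortion energy of partner A at B3LYP-D3(BJ)/def2-SVP in the gas phase, 21.2 kcal/mol, is larger than that of partner B, 10.0 kcal/mol. Against that cost stands an electronic interaction energy of -21.5 kcal/mol between the two distorted partners at the transition state at B3LYP-D3(BJ)/def2-SVP in the gas phase. Over the whole path the calculation reports a reaction energy of -43.7 kcal/mol at ωB97M-V/def2-TZVP//B3LYP-D3(BJ)/def2-SVP in the gas phase, in electronic energy with zero-point energy, between the minima at the two ends of the path.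

So how high is the pass from the complex? With the saddle point and the minima on both sides kept as optimised at B3LYP-D3(BJ)/def2-SVP, the barrier in electronic energy with zero-point energy above the complex of the two partners in the gas phase comes to 19.6 kcal/mol at B3LYP-D3(BJ)/def2-SVP, 20.5 kcal/mol at B3LYP-D3(BJ)/def2-TZVP, 22.4 kcal/mol at ωB97X-D/6-311+G(d,p), 23.3 kcal/mol at ωB97X-D/def2-TZVP and 21.4 kcal/mol at ωB97M-V/def2-TZVP. The blind forecast of 16.0 kcal/mol for the barrier in electronic energy with zero-point energy above the complex of the two partners at ωB97M-V/def2-TZVP//B3LYP-D3(BJ)/def2-SVP in the gas phase was 5.4 kcal/mol too low.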